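Take the drawing first, since it is the one thing nobody has to trust: `C1CC[CH:7]=[N+:4]([O-:5])C1.CO[C:6]#[C:3]C>>CO[C:6]1=[C:3](C)[C@H:7]2CCCC[N:4]2[O:5]1`. C7 carries one hydrogen and stands in a six-membered ring, joined by a double bond to N4. N4 carries the formal positive charge and O5 the formal negative one. On the other partner, C6 bears the methoxy group and C3 the methyl group, across a triple bond. Two bonds form, C7-C3 and O5-C6, and a five-membered ring closes through C3, C6, O5, N4 and C7. As drawn, from left to right, this step is a 1,3-dipolar cycloaddition of a nitrone to an alkyne.

What could be foreseen from this alone? The forecaster reasoned that the methoxy group pushes electron density onto C3 and that C6 becomes the electrophilic end. It reasoned that O5 is the electron-rich end of the nitrone and that C7 is the electrophilic one. The forecaster judged this pairing a good match. That match should keep the barrier in check, even with a linear alkyne that would have to bend. The forecaster reasoned that two pi bonds are traded for two sigma bonds. The new double bond should gain from conjugation with the ring oxygen. The new ring and the lost dipolar character of the nitrone should offset part of that gain. The forecaster expected a clearly downhill step.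

What has to be known next is how high the climb is, and from where it is counted. Unless something else is named, barriers are counted from the separated molecules and given in electronic energy, in the gas phase, at ωB97M-V/def2-TZVP//B3LYP-D3(BJ)/def2-SVP. The calculation assigns the step a barrier of 12.9 kcal/mol above the separated molecules, in electronic energy at ωB97M-V/def2-TZVP//B3LYP-D3(BJ)/def2-SVP in the gas phase. The blind forecast of 17.0 kcal/mol for the barrier in electronic energy above the separated molecules at ωB97M-V/def2-TZVP//B3LYP-D3(BJ)/def2-SVP in the gas phase turned out 4.1 kcal/mol too high.

From where else can the count begin? The two partners can settle into a complex, and that start gives a barrier of 20.6 kcal/mol above the complex of the two partners, in electronic energy at ωB97M-V/def2-TZVP//B3LYP-D3(BJ)/def2-SVP in the gas phase. The same question can be put at the level of the geometry. Counted from the complex of the two partners the barrier in electronic energy at B3LYP-D3(BJ)/def2-SVP in the gas phase is 10.5 kcal/mol higher than counted from the separated molecules. One caution: in a basis of this size each partner borrows the other's basis functions once the two are close, which lowers the complex and the transition state by a few kcal/mol against the separated molecules (basis-set superposition).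

What happens when only the method changes? Keeping the structures of the saddle point and of the minima on both sides as B3LYP-D3(BJ)/def2-SVP gave them, the barrier in electronic energy above the separated molecules in the gas phase is 8.0 kcal/mol at B3LYP-D3(BJ)/def2-SVP, 8.1 kcal/mol at B3LYP-D3(BJ)/6-31G(d), 14.6 kcal/mol at M06-2X/def2-TZVP, 15.7 kcal/mol at ωB97X-D/def2-TZVP and 12.9 kcal/mol at ωB97M-V/def2-TZVP. Each shift can be read against the level of the geometry. Going from B3LYP-D3(BJ)/def2-SVP to M06-2X/def2-TZVP//B3LYP-D3(BJ)/def2-SVP, in electronic energy in the gas phase, raises the barrier, counted from the separated molecules, by 6.6 kcal/mol. Going from B3LYP-D3(BJ)/def2-SVP to ωB97X-D/def2-TZVP//B3LYP-D3(BJ)/def2-SVP, in electronic energy in the gas phase, raises the barrier, counted from the separated molecules, by 7.7 kcal/mol. Going from B3LYP-D3(BJ)/def2-SVP to B3LYP-D3(BJ)/6-31G(d)//B3LYP-D3(BJ)/def2-SVP, in electronic energy in the gas phase, moves the barrier, counted from the separated molecules, by 0.1 kcal/mol: the two values count as about the same.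

And does a surrounding medium move the saddle point? Toluene comes first: the barrier, counted from the separated molecules, rises by 2.7 kcal/mol on the way from the gas phase into a conductor-like polarizable continuum model of toluene, at B3LYP-D3(BJ)/def2-SVP, in electronic energy, and the barrier, counted from the separated molecules, rises by 3.0 kcal/mol on the way from the gas phase into the SMD (solvation model based on density) continuum model of toluene, at B3LYP-D3(BJ)/def2-SVP, in electronic energy. Acetonitrile comes next: the barrier, counted from the separated molecules, rises by 4.8 kcal/mol on the way from the gas phase into a conductor-like polarizable continuum model of acetonitrile, at B3LYP-D3(BJ)/def2-SVP, in electronic energy, and the barrier, counted from the separated molecules, rises by 4.4 kcal/mol on the way from the gas phase into the SMD (solvation model based on density) continuum model of acetonitrile, at B3LYP-D3(BJ)/def2-SVP, in electronic energy.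

Where does the step lead? The step has a reaction energy that comes to -43.3 kcal/mol between the minima at the two ends of the path, in electronic energy at B3LYP-D3(BJ)/def2-SVP in the gas phase. The path also shows a reaction energy that comes to -48.6 kcal/mol between the minima at the two ends of the path, in electronic energy at ωB97M-V/def2-TZVP//B3LYP-D3(BJ)/def2-SVP in the gas phase. The overall change is a reaction energy that comes to -57.7 kcal/mol between the separate, relaxed molecules of the two sides, in electronic energy at ωB97M-V/def2-TZVP//B3LYP-D3(BJ)/def2-SVP in the gas phase. The blind forecast of -37.0 kcal/mol for the reaction energy in electronic energy between the separate, relaxed molecules of the two sides at ωB97M-V/def2-TZVP//B3LYP-D3(BJ)/def2-SVP in the gas phase turned out 20.7 kcal/mol too high.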